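The one bond that has to be broken in `CC(C)O[C@H:6]1[CH:4]=[CH:7][O:8]1>>CC(C)O/[CH:6]=[CH:4]/[CH:7]=[O:8]` is O8-C6. No bond between previously unbonded atoms has to be made. As drawn, from left to right, this step is a four-electron ring opening of a 2H-oxete. The reactant `CC(C)O[C@H:6]1[CH:4]=[CH:7][O:8]1` holds a four-membered ring of three carbons and one oxygen, closed in the sequence C6, C4, C7, O8. C6 is the saturated ring carbon, and it is bonded to O8, to C4, to one hydrogen and to the ether oxygen of an isopropoxy group. Two oxygen atoms therefore stand on C6: the ring oxygen O8 and the ether oxygen outside the ring. As drawn, C6 is a stereocentre of defined configuration. C4 and C7 share the one double bond of the ring, and each of them bears one hydrogen. O8 links C7 to C6, which places it between an alkene carbon and a saturated carbon. The isopropyl group is joined through its central carbon to the ether oxygen, and none of its bonds stands among those that change. Every hydrogen stays on its carbon, and neither side of the reaction carries a formal charge. O8-C6 breaks, and the ring opens to a chain. C4-C6 rises to a double bond, C7-C4 drops to a single bond, and O8-C7 rises to a double bond. The product `CC(C)O/[CH:6]=[CH:4]/[CH:7]=[O:8]` is an open-chain aldehyde with O8 as its carbonyl oxygen on C7, and its new alkene unit C4-C6 is drawn trans, with the ether oxygen on C6 across from C7. Both barriers count from the reactant at its lowest located minimum, at B3LYP-D3(BJ)/def2-SVP in the gas phase, with geometries and harmonic frequencies of that level; in this class one molecule passes through the saddle point. The energy that vibrations keep at absolute zero, the zero-point energy, differs between starting point and saddle point: that difference is added. The barrier goes from 9.4 kcal/mol in electronic energy to 8.2 kcal/mol with zero-point energy: by -1.2 kcal/mol. In the 212 reactions counted for this class the median correction is -1.8 kcal/mol, four in five from -2.0 kcal/mol to -1.3 kcal/mol. Taking 1.8 kcal/mol off the electronic barrier of each of these reactions gave the one with zero-point energy to within 0.5 kcal/mol in at least four cases in five: the margin to keep. For this reaction the median correction gives 7.6 kcal/mol, the computed barrier 8.2 kcal/mol: a gap of 0.6 kcal/mol, outside the margin.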